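The bonds to be made and broken are read from the labelled reaction `CN1[CH2:3][CH:8]=[C:9](Cl)[CH2:1]1>>Cn1[cH:3][cH:8][c:9](Cl)[cH:1]1.[H][H]`: H3-H1 forms, while H3-C3 and C1-H1 break. As drawn, from left to right, this step is a loss of dihydrogen from a five-membered ring (a 1,4-elimination across the ring). The reactant is a five-membered ring of one nitrogen and four carbons, with a methyl group on the nitrogen and one carbon-carbon double bond in the ring. Starting from the nitrogen, the ring runs through C3, then C8, C9 and C1, and C1 is bonded to the nitrogen again. The drawn double bond joins C8 and C9. C9 carries the chlorine and C8 carries one hydrogen. C3 and C1 are the two methylene carbons, and each of them is bonded to the nitrogen. C3 holds H3 and one unnamed hydrogen; C1 holds H1 and one unnamed hydrogen. The two named hydrogens therefore start on different carbons, on either side of the nitrogen, and they end bonded to each other in the dihydrogen molecule. The nitrogen itself bears no hydrogen, and none of its three bonds stands among those that change. The carbon-chlorine bond also stays as drawn. Beyond the one bond that forms and the two that break, three ring bonds change order, and no ring bond forms or breaks. One reactant molecule gives two product molecules. The organic product is a pyrrole ring: C3-C8 rises to a double bond, C9-C1 rises to a double bond and C8-C9 drops to a single bond, while C3 and C1 now bear one hydrogen each. B3LYP-D3(BJ)/def2-SVP for energies, geometries and harmonic frequencies alike, an ideal gas at 298.15 K and 1 atm; in this class one molecule passes through the saddle point, and barriers count from the reactant at its lowest located minimum. From electronic to Gibbs free energy a barrier adds three changes: zero-point energy, thermal enthalpy, and entropy times minus the temperature. A correction of -3.9 kcal/mol leads from 46.9 kcal/mol in electronic energy to 43.0 kcal/mol in free energy. Over 159 counted reactions of the class: a median of -4.1 kcal/mol, -4.8 kcal/mol to -3.7 kcal/mol for four in five; here it lies inside that range. Among these reactions a correction of -4.1 kcal/mol brought the electronic barrier to the one in free energy, within a margin of 0.7 kcal/mol, in at least four cases in five. Here: 46.9 kcal/mol less 4.1 kcal/mol leaves 42.8 kcal/mol, against 43.0 kcal/mol computed: 0.2 kcal/mol apart, inside the margin.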